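`CC(C)(C)[C@@H:5]([C:8](C)=[O:3])[SiH3:6]>>CC(C)(C)/[CH:5]=[C:8](\C)[O:3][SiH3:6]`

`C[C:8](=[O:3])[C@@H:5](c1ccncc1)[SiH3:6]>>C/[C:8]([O:3][SiH3:6])=[CH:5]\c1ccncc1`

Read from left to right, both reactions drawn here are of one class: each is a 1,3-shift of a silyl group from carbon to oxygen.

The single change between the two structures is the group on C5: a tert-butyl group in the tert-butyl member, a 4-pyridyl group in the 4-pyridyl member. The tert-butyl group is a carbon bearing three methyl groups. The 4-pyridyl group is a six-membered ring of five carbons and one nitrogen, attached through the ring carbon opposite that nitrogen. Each reactant is a methyl ketone with a substituted alpha carbon: C8 carries a methyl group, is double-bonded to O3 and is bonded to C5. Besides the changed group, C5 bears one hydrogen and the silyl group, whose silicon is Si6. In both members the Si6-O3 bond forms and the Si6-C5 bond breaks. In the same step C5-C8 rises to a double bond and C8-O3 drops to a single bond. The changed group therefore sits directly on a reacting atom, the carbon that parts with silicon. Each product is a silyl enol ether: O3 links Si6 to C8, and C8 keeps its methyl group, while C5 keeps its hydrogen and the changed group.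

Both media use one set of geometries, optimised in the gas phase; two barriers that lie 1.0 kcal/mol or less apart count as too close to call; for either member a barrier is the height above the reactant at its lowest located minimum; all barriers here are electronic energies from one level, B3LYP-D3(BJ)/def2-SVP.

The tert-butyl member's barrier stands at 29.4 kcal/mol and the 4-pyridyl member's at 26.4 kcal/mol in the gas phase: the 4-pyridyl member has the lower barrier, by 3.0 kcal/mol.

In a conductor-like polarizable continuum model of toluene, the tert-butyl member has a barrier of 29.3 kcal/mol and the 4-pyridyl member one of 26.2 kcal/mol: the two lie 3.1 kcal/mol apart, and the 4-pyridyl member has the lower barrier.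

With the change of medium the tert-butyl member's barrier moves by -0.1 kcal/mol and the 4-pyridyl member's by -0.2 kcal/mol: the gap (the 4-pyridyl member's barrier less the tert-butyl member's) goes from -3.0 kcal/mol to -3.1 kcal/mol and so moves by 0.1 kcal/mol.

With 150 pairs of 150 reactions of this class counted, the median size of a barrier's move is 0.4 kcal/mol, that of a gap's move 0.3 kcal/mol; 0.6 kcal/mol or less is the move of eight gaps in ten; where the gap is called in the gas phase, in 98 pairs, the order holds in the conductor-like model of toluene in 92, turns in none and is too close to call in 6; this pair is one of those counted.

For a further pair of this class, the gap in the gas phase stands for the gap in the conductor-like model of toluene, give or take 0.6 kcal/mol in eight cases of ten; the barriers themselves move somewhat further: 0.4 kcal/mol in the median against 0.3 kcal/mol, less than twice as far; these numbers leave aside how near the continuum model comes to the truth.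

The gap of this pair moves by 0.1 kcal/mol, which lies within the 0.6 kcal/mol that covers eight cases of ten; the pair's order holds: the 4-pyridyl member has the lower barrier in the gas phase and in the conductor-like model of toluene.

How often such an estimate holds was counted on some computed cases of the class; for further cases it may hold less often.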